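Which bonds have to be made and broken in `C[C:2]1=[CH:9]C=[C:1](C(=O)C(F)(F)F)[CH2:3][CH2:8]1.Cl[C:10]#[CH:11]>>C[c:2]1[cH:9]c[c:1](C(=O)C(F)(F)F)[cH:3][cH:8]1.Cl[CH:10]=[CH2:11]`, and what sits at the atoms they join?

The step drawn here, read from left to right, is a transfer of two hydrogens from a cyclohexadiene to an alkyne, drawn as one step.

The bonds to make are H3-C11 and H8-C10, and the bonds to break are H3-C3 and C8-H8. H3 passes from C3 to C11, and H8 passes from C8 to C10, in the same step.

Now take the molecules in turn. On the left stands a six-membered carbon ring with two double bonds joined by a single bond. C2 carries a methyl group and C1 a trifluoroacetyl group, and these two carbons stand opposite each other across the ring. C3 and C8 are neighbouring methylene carbons, each with two hydrogens as drawn; C3 is bonded to C1, and C8 to C2. The partner is chloroethyne, with chlorine on C10 and one hydrogen on C11.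

On the right, the ring is a benzene ring, and C3 and C8 each bear one hydrogen. C3-C8, C3-C1 and C8-C2, drawn single on the left, gain double-bond character. C2-C9, drawn double on the left, is a bond of the benzene ring on the right. The other molecule on the right is chloroethene, in which C11-C10 drops from a triple to a double bond. C10 now holds chlorine and the former H8, while C11 holds the former H3 beside the hydrogen it had from the start.

Both levels are run on one set of geometries, from B3LYP-D3(BJ)/def2-SVP; by reaction energy is meant the difference between the separate, relaxed molecules of the two sides; all energies are electronic energies in the gas phase. At B3LYP-D3(BJ)/def2-SVP this step's reaction energy is -55.6 kcal/mol; at ωB97M-V/def2-TZVP it is -52.5 kcal/mol, a shift of +3.1 kcal/mol. For this class (46 counted steps), the median shift is +4.2 kcal/mol, with eight of ten between +3.3 kcal/mol and +5.3 kcal/mol; not among those counted, this step lies under that span. Given a further step of the class, the reaction energy at ωB97M-V/def2-TZVP is estimated as the one at B3LYP-D3(BJ)/def2-SVP plus 4.2 kcal/mol, usually to within 1.1 kcal/mol (how far that span reaches from its median); such a margin covers the move from one level to the other and says nothing of the error left at the second. Worked on this step, -55.6 kcal/mol plus 4.2 kcal/mol makes -51.4 kcal/mol; the calculation at ωB97M-V/def2-TZVP has -52.5 kcal/mol, 1.1 kcal/mol away, inside the margin; without the median shift the two values lie 3.1 kcal/mol apart; since the margin is the span's longer side, a step beyond the end nearer the median can still lie inside it.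

How often such an estimate holds was counted on some computed cases of the class; for further cases it may hold less often.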